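`CC[N:3]=[N+:7]=[N-:4].C[C:2]([N+](=O)[O-])=[CH2:8]`

The bonds change in a ring of five atoms at the saddle point: N3, N7 and N4 from the azide, C8 and C2 from the alkene. The whole step is `CC[N:3]=[N+:7]=[N-:4].C[C:2]([N+](=O)[O-])=[CH2:8]>>CC[N:3]1[N:7]=[N:4][CH2:8][C@@:2]1(C)[N+](=O)[O-]`. The azide `CC[N:3]=[N+:7]=[N-:4]` carries an ethyl group on N3, a formal positive charge on the central N7 and a formal negative charge on the terminal N4. The alkene `C[C:2]([N+](=O)[O-])=[CH2:8]` has a methyl group and a nitro group on C2, while C8 is a plain methylene end.

Two bonds form. N3-C2 forms between the substituted nitrogen and the substituted carbon. N4-C8 forms between the terminal nitrogen and the methylene end. C2-C8, drawn double in the alkene, drops to a single bond. N3-N7, drawn double in the azide, drops to a single bond as well. In the product `CC[N:3]1[N:7]=[N:4][CH2:8][C@@:2]1(C)[N+](=O)[O-]` the formal charges on the azide nitrogens are gone, and C2 has become a stereocentre bearing the methyl group, the nitro group, N3 and C8.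

The structures tell which atoms join; they give no height for the barrier. A height is always a height at some named level, and the geometries used were all optimised at B3LYP-D3(BJ)/def2-SVP; each of the other levels is a single point on those geometries. To fix the convention: what follows is electronic energy at B3LYP-D3(BJ)/def2-SVP in the gas phase wherever nothing else is named, with each barrier counted from the separated molecules. What happens to the barrier when the basis set is exchanged under the same functional? What happens with two other functionals?

The shifts come before the heights. With the other basis set, set against B3LYP-D3(BJ)/def2-SVP, B3LYP-D3(BJ)/6-31G(d)//B3LYP-D3(BJ)/def2-SVP moves the barrier, counted from the separated molecules, by 0.4 kcal/mol, which counts as about the same, both in electronic energy in the gas phase. For the second functional, set against B3LYP-D3(BJ)/def2-SVP, M06-2X/6-31G(d)//B3LYP-D3(BJ)/def2-SVP raises the barrier, counted from the separated molecules, by 2.9 kcal/mol, both in electronic energy in the gas phase. For the third, set against B3LYP-D3(BJ)/def2-SVP, PBE0-D3(BJ)/def2-SVP//B3LYP-D3(BJ)/def2-SVP moves the barrier, counted from the separated molecules, by 0.6 kcal/mol, which counts as about the same, both in electronic energy in the gas phase.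

How high, then, is the saddle point above the azide and the alkene at each of these levels? In the order just taken, with the saddle point and the minima on both sides kept as optimised at B3LYP-D3(BJ)/def2-SVP, the barrier in electronic energy above the separated molecules in the gas phase comes to 9.5 kcal/mol at B3LYP-D3(BJ)/def2-SVP, 9.1 kcal/mol at B3LYP-D3(BJ)/6-31G(d), 12.4 kcal/mol at M06-2X/6-31G(d) and 8.9 kcal/mol at PBE0-D3(BJ)/def2-SVP.

The remaining question is how the ring product stands in energy against the two starting molecules. At the geometry's own level the calculation gives a -29.1 kcal/mol reaction energy in electronic energy between the separate, relaxed molecules of the two sides at B3LYP-D3(BJ)/def2-SVP in the gas phase. The exchanged basis set yields a -29.5 kcal/mol reaction energy in electronic energy between the separate, relaxed molecules of the two sides at B3LYP-D3(BJ)/6-31G(d)//B3LYP-D3(BJ)/def2-SVP in the gas phase. The second functional leads to a -35.8 kcal/mol reaction energy in electronic energy between the separate, relaxed molecules of the two sides at M06-2X/6-31G(d)//B3LYP-D3(BJ)/def2-SVP in the gas phase. The third comes to a -36.6 kcal/mol reaction energy in electronic energy between the separate, relaxed molecules of the two sides at PBE0-D3(BJ)/def2-SVP//B3LYP-D3(BJ)/def2-SVP in the gas phase.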